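`O=[C:1]1[CH:2]=[CH:5][C@H:7]1c1ccncc1`

The one bond that has to break is C1-C7, and the drawing shows where it sits: `O=[C:1]1[CH:2]=[CH:5][C@H:7]1c1ccncc1>>O=[C:1]=[CH:2]/[CH:5]=[CH:7]/c1ccncc1`. On the left stands a four-membered ring with a carbonyl group, a ring double bond and a pyridine ring attached. C1 is the carbonyl carbon, and C7 is the carbon that carries the pyridine ring and one hydrogen. No outside partner takes part: one molecule goes in, one molecule comes out, and every atom on the left is still there on the right. Now read the right-hand side bond by bond. C1-C2 rises to a double bond, which gives the ketene end of the chain. C5-C7 rises to a double bond, next to the pyridine ring. C2-C5 drops to a single bond. So the open chain on the right has the same atoms as the ring, bonded in a new way.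

As drawn, from left to right, this step is an electrocyclic ring opening of a cyclobutenone to a vinylketene.

Several questions are open for anyone who wants to make or use this compound. How high is the climb to the saddle point? Does that figure stay put from one method to the next on the same structures? Does it move with a solvent around the molecule? And where does the open chain sit against the ring?

A word on the yardstick comes first: what follows is electronic energy at ωB97M-V/def2-TZVP on geometries from B3LYP-D3(BJ)/def2-SVP in the gas phase, with each barrier counted from the reactant at its lowest located minimum, wherever nothing else is named. The ring opening meets a barrier that comes to 23.1 kcal/mol in electronic energy above the reactant at its lowest located minimum at ωB97M-V/def2-TZVP//B3LYP-D3(BJ)/def2-SVP in the gas phase.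

The same saddle point can be quoted with several figures, each correct for its own method. Level after level on the same structures (the saddle point and the minima on both sides, from B3LYP-D3(BJ)/def2-SVP), the barrier in electronic energy above the reactant at its lowest located minimum in the gas phase reads 18.5 kcal/mol at B3LYP-D3(BJ)/def2-SVP, 22.2 kcal/mol at M06-2X/6-311+G(d,p), 24.4 kcal/mol at ωB97X-D/def2-SVP and 23.1 kcal/mol at ωB97M-V/def2-TZVP. Two of those figures can also be read as shifts from the method that supplied the structures. Going from B3LYP-D3(BJ)/def2-SVP to M06-2X/6-311+G(d,p)//B3LYP-D3(BJ)/def2-SVP, in electronic energy in the gas phase, raises the barrier, counted from the reactant at its lowest located minimum, by 3.7 kcal/mol. In the same way, going from B3LYP-D3(BJ)/def2-SVP to ωB97X-D/def2-SVP//B3LYP-D3(BJ)/def2-SVP, in electronic energy in the gas phase, raises the barrier, counted from the reactant at its lowest located minimum, by 5.9 kcal/mol.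

Solvent comes next, a practical matter for anyone choosing a reaction medium. At B3LYP-D3(BJ)/def2-SVP, in electronic energy, a conductor-like polarizable continuum model of acetonitrile in place of the gas phase raises the barrier, counted from the reactant at its lowest located minimum, by 1.1 kcal/mol. With the other model of that solvent, at B3LYP-D3(BJ)/def2-SVP, in electronic energy, the SMD (solvation model based on density) continuum model of acetonitrile in place of the gas phase raises the barrier, counted from the reactant at its lowest located minimum, by 1.4 kcal/mol. Turning to toluene, at B3LYP-D3(BJ)/def2-SVP, in electronic energy, a conductor-like polarizable continuum model of toluene in place of the gas phase moves the barrier, counted from the reactant at its lowest located minimum, by 0.6 kcal/mol: the two values count as about the same.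

That leaves the end of the path. The step has a reaction energy that comes to -9.5 kcal/mol in electronic energy between the minima at the two ends of the path at B3LYP-D3(BJ)/def2-SVP in the gas phase. The ring opening shows a reaction energy that comes to -4.9 kcal/mol in electronic energy between the minima at the two ends of the path at ωB97M-V/def2-TZVP//B3LYP-D3(BJ)/def2-SVP in the gas phase.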